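The forecaster thought of the pyridone as a two-ended shuttle on seeing the drawn step: `CC(C)(C)O[C@@:11](Oc1ccccc1)([N@@H+:7]1C[C@@H]2CCCC[C@]2(c2ccc(Cl)c(Cl)c2)C1)[O-:9].[c:5]1(=[O:2])[nH:6]cccc1>>C1C[C@]2(c3cc(Cl)c(cc3)Cl)C[N:7](C[C@@H]2CC1)[C@:11](OC(C)(C)C)([OH:9])Oc1ccccc1.[c:5]1([OH:2])cccc[n:6]1`.

In kind, the step is a proton relay through 2-pyridone that turns a zwitterionic tetrahedral adduct into the neutral form.

What can be read off the structures? In the substrate, C11 carries a tert-butoxy group, a phenoxy group, the negatively charged oxygen O9 and the positively charged nitrogen N7. N7 bears H7 and belongs to a five-membered ring. That ring is fused to a six-membered carbon ring, and a dichlorophenyl group stands on one of the two fusion carbons. The pyridone is a six-membered ring in which N6 bears H6 and C5 bears O2 as a carbonyl oxygen. On the product side, O9 bears the former H6 and O2 bears the former H7, while N6 and N7 carry no hydrogen and no charge. Two bonds form, O9-H6 and H7-O2. Two bonds break, N7-H7 and N6-H6. O2-C5 drops to a single bond.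

How hard should this step be? The forecaster judged the separated charges of the substrate to be very costly. It mistakenly reasoned that O9 remained far more basic than the deprotonated site of the pyridone, though in this zwitterion O9 is in fact the weaker base. In keeping with that mistake, it thought the two further oxygens and the ammonium group on C11 would temper that basicity only somewhat. The forecaster concluded that the barrier should pay mainly for pressing N6 and O9 closer and for beginning to disturb the amide-like character of the pyridone.

Where should H6 stand at the saddle point? The forecaster pictured H6 close to the centre between N6 and O9. It expected N6-H6 to be moderately stretched and O9-H6 to be somewhat longer than that.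

Now the energies. The zero is the starting minimum, in gas-phase electronic energy, where nothing else is named; at the reactant end the molecules form a single complex. The origin of both energies and geometries is OrbMol v2 (a neural network potential).

For the balance of the drawn step, the calculation gives a -1.1 kcal/mol reaction energy from one end of the path to the other, where the products remain together as one complex. And the climb to the saddle point? The step has a barrier of 6.3 kcal/mol. The blind forecast of 3.0 kcal/mol for the barrier lies 3.3 kcal/mol under the calculated value. One initial conformer lies behind the barrier.

What do the distances around H7 look like? The reactant has N7-H7 at 1.04 Å at the path's reactant end. The saddle point has N7-H7 at 1.11 Å at the saddle point and an H7-O2 distance of 1.47 Å at the transition state. The product has H7-O2 of length 0.99 Å at the path's end.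

How far have the bonds changed at that point? Wiberg bond orders stem from GFN2-xTB. Around H7, the saddle point carries a bond order of 0.68 for N7-H7 at the transition state and a bond order of 0.21 for H7-O2. Two carbon-oxygen bonds also enter the picture, with a bond order of 1.12 for C11-O9 and a bond order of 1.37 for O2-C5.

That leaves H6. Its two bonds at the saddle point have a bond order of 0.33 for N6-H6 and a bond order of 0.54 for O9-H6. On the nitrogen side, the reactant shows N6-H6 of length 1.05 Å at the path's start. The optimised saddle point shows N6-H6 at 1.39 Å in the transition structure. The forecast of 1.20 Å for N6-H6 is 0.19 Å shorter than the calculated value.

On the oxygen side, the product shows O9-H6 of length 0.99 Å at the path's end. The saddle point has O9-H6 of length 1.13 Å in the transition state. The guess of 1.30 Å for O9-H6 is 0.17 Å longer than the calculated value. The potential aims to copy ωB97M-V in def2-TZVPD. A correction fitted to DFT on steps of this kind lowered the energy of the saddle point by three tenths of a kcal/mol.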